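`Cc1ccc([C:1](=[O:4])[SiH3:8])cc1>>Cc1ccc([C:1][O:4][SiH3:8])cc1`

`CC(C)(C)[C:1](=[O:4])[SiH3:8]>>CC(C)(C)[C:1][O:4][SiH3:8]`

The two reactions drawn here belong to one class: read from left to right, each is a 1,2-shift of silicon from carbon to oxygen in an acylsilane.

The single change between the two structures is the group on C1: a 4-methylphenyl group in the 4-methylphenyl member, a tert-butyl group in the tert-butyl member. Each reactant is an acylsilane in which C1 is a carbonyl carbon, double-bonded to O4 and singly bonded to Si8, and Si8 carries three hydrogen atoms. In the 4-methylphenyl member, C1 is attached to a carbon of a six-membered benzene ring, and a methyl group stands on the ring position para to that attachment. In the tert-butyl member, C1 is attached to a quaternary carbon that bears three methyl groups. The varied group is thus bonded directly to C1, an atom that loses a bond in the reaction. In both reactions Si8-O4 forms and Si8-C1 breaks, and C1-O4 drops to a single bond. The bond between C1 and the varied group is drawn in reactant and product alike. Each product is a carbene: C1 carries two bonds, one to the varied group and one to O4, and O4 is also bonded to Si8.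

A barrier means, for both members, the height above the reactant at its lowest located minimum; the kind of energy and the medium stay the same throughout: electronic energy, in the gas phase; at 1.0 kcal/mol or less a gap counts as too close to call; both levels use one set of geometries, optimised at B3LYP-D3(BJ)/def2-SVP. The barriers at B3LYP-D3(BJ)/def2-SVP are 34.6 kcal/mol for the 4-methylphenyl member and 37.7 kcal/mol for the tert-butyl member, a gap of 3.1 kcal/mol with the 4-methylphenyl member as the lower. At ωB97M-V/def2-TZVP the calculation gives 27.9 kcal/mol for the 4-methylphenyl member and 30.2 kcal/mol for the tert-butyl member: the 4-methylphenyl member has the lower barrier, by 2.3 kcal/mol. The change from B3LYP-D3(BJ)/def2-SVP to ωB97M-V/def2-TZVP moves the 4-methylphenyl member's barrier by -6.7 kcal/mol and the tert-butyl member's by -7.5 kcal/mol; the gap, the tert-butyl member's barrier less the 4-methylphenyl member's, goes from +3.1 kcal/mol to +2.3 kcal/mol: a move of 0.8 kcal/mol. Among 98 counted pairs that 80 reactions of the class form, the median size of a barrier's move is 6.8 kcal/mol, that of a gap's move 0.5 kcal/mol; 1.0 kcal/mol or less is the move of eight gaps in ten; the order that is called at B3LYP-D3(BJ)/def2-SVP, in 60 pairs, stands at ωB97M-V/def2-TZVP in 54, is turned round in none and is too close to call in 6; this pair is one of those counted. For a further pair of this class, the gap at ωB97M-V/def2-TZVP is usually found within 1.0 kcal/mol of the gap at B3LYP-D3(BJ)/def2-SVP; a barrier by itself moves by 6.8 kcal/mol in the median, at least twice as far as a gap (0.5 kcal/mol); what is counted is what the change of level does to a pair's gap, not the error of either level. For this pair the gap's move is 0.8 kcal/mol: within the 1.0 kcal/mol that covers eight cases of ten; the 4-methylphenyl member has the lower barrier at B3LYP-D3(BJ)/def2-SVP and at ωB97M-V/def2-TZVP alike: the order holds.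

How often such an estimate holds was counted on some computed cases of the class; for further cases it may hold less often.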